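`C[C:3](=[CH2:1])[C:7](c1ccco1)=[N+:8]=[N-:2]`

A furan ring, joined through the carbon next to its oxygen, and a diazo group share C7, and the neighbouring C3 bears a methyl group and the methylene end C1: `C[C:3](=[CH2:1])[C:7](c1ccco1)=[N+:8]=[N-:2]>>C[C:3]1=[C:7](c2ccco2)[N:8]=[N:2][CH2:1]1`. As drawn, from left to right, this step is a 1,5-electrocyclisation of a vinyldiazo compound to a 3H-pyrazole. The reactant is open-chained apart from the furan. Its chain runs from C1 through C3 and C7 to N8 and N2, and the diazo group carries formal charges of opposite sign, plus on the inner N8 and minus on the terminal N2. C1 and C3 share the alkene double bond, and C3-C7 is drawn single. The product, as drawn, bears no formal charges and has a second ring beside the furan: five-membered, made of three carbons and two adjacent nitrogens. The new bond is C1-N2, which joins the two ends of the chain and closes that ring. C1-C3 and C7-N8 drop to single bonds, and C3-C7 rises to a double bond. The drawing marks no connection between atoms as gone. In the product, C1 is a ring methylene standing between N2 and C3, and the ring alkene has the methyl group on C3 and the furan ring on C7. One set of geometries, optimised at B3LYP-D3(BJ)/def2-SVP, serves both levels; each reaction energy is taken between the reactant and the product, each at its lowest located minimum; the comparison is of electronic energies in the gas phase. From B3LYP-D3(BJ)/def2-SVP to ωB97M-V/def2-TZVP this step's reaction energy goes from -12.8 kcal/mol to -17.9 kcal/mol: the reaction energy shifts by -5.1 kcal/mol. Within the class, over 97 counted steps, the shift has its median at -6.7 kcal/mol; -7.8 kcal/mol to -5.7 kcal/mol holds eight of ten; this step is among those counted and lies over that span. For a further step of this class, the estimate of the reaction energy at ωB97M-V/def2-TZVP is the value at B3LYP-D3(BJ)/def2-SVP less 6.7 kcal/mol, give or take 1.1 kcal/mol, as far as that span reaches from the median; that margin is on the change of level alone. For this step the rule yields -12.8 kcal/mol less 6.7 kcal/mol, that is -19.5 kcal/mol, against -17.9 kcal/mol at ωB97M-V/def2-TZVP, a gap of 1.6 kcal/mol, outside the margin.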